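`c1ccc([C:5]#[N+:7][CH2-:4])cc1.COCC[C:2]#[CH:6]`

In the ylide `[CH2-:4][N+:7]#[C:5]c1ccccc1`, the reacting carbon C5 carries a phenyl ring and is tied to N7, while the other reacting carbon, C4, is a methylene end on the opposite side of N7. As drawn, N7 bears the positive formal charge and C4 the negative one. The partner is a terminal alkyne whose atoms are all drawn without formal charge, and its two reacting carbons differ: C6 bears a hydrogen, and C2 bears a methylene group that leads into the part of the molecule that varies. The case of the methoxymethyl group, with the alkyne `C#CCCOC`, is drawn as `c1ccc([C:5]#[N+:7][CH2-:4])cc1.COCC[C:2]#[CH:6]>>COCC[C:2]1=[CH:6][CH2:4][N:7]=[C:5]1c1ccccc1`. Two bonds form, C5-C2 and C4-C6, and C2-C6, a triple bond in the alkyne, drops to a double bond in the product, as does C5-N7, a triple bond in the ylide. The product `COCC[C:2]1=[CH:6][CH2:4][N:7]=[C:5]1c1ccccc1` has a five-membered ring made of C2, C6, C4, N7 and C5. C2 ends up bonded to C5, so the varied chain and the phenyl ring stand on neighbouring ring atoms, and C6 keeps its hydrogen beside the new ring methylene C4.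

The ylide, the triple bond and the methylene on C2 recur in all four members, and what differs lies beyond that methylene. In the methoxymethyl member a second methylene comes next, then an ether oxygen bearing a methyl group. In the trifluoromethoxy member, with the alkyne `[CH:6]#[C:2]COC(F)(F)F`, the oxygen stands directly on the methylene and bears a carbon with three fluorines. In the difluoromethyl member, with `[CH:6]#[C:2]CC(F)F`, the methylene carries a carbon with two fluorines and a hydrogen. In the trifluoromethyl member, with `[CH:6]#[C:2]CC(F)(F)F`, it carries a carbon with three fluorines. The members thus fall into two pairs as drawn: the methoxymethyl and trifluoromethoxy members have an oxygen in the chain, and the difluoromethyl and trifluoromethyl members have a fluorinated carbon on the methylene. In none of them is a varied atom bonded to C2 or C6, and the chain between them is saturated throughout.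

From the structures alone one would expect that the varied group could act on the triple bond only through the saturated chain. The forecaster reasoned that the ranking would follow the strength of the pull reaching C2. The forecaster expected that the trifluoromethyl group would deplete the triple bond most and give the lowest barrier. The forecaster judged that the trifluoromethoxy group would come second, with its fluorines placed behind an oxygen. The difluoromethyl group should pull less with two fluorines and would stand third. The methoxymethyl group would have the weakest effect and the highest barrier, with a mild ether oxygen two methylenes from C2.

For the energies that come next, barriers are counted from the separated molecules; unless something else is named they are given in electronic energy, in the gas phase, at ωB97M-V/def2-TZVP//B3LYP-D3(BJ)/def2-SVP. Turning to the four barriers, the blind forecast that the barriers would rise in the order the trifluoromethyl member, the trifluoromethoxy member, the difluoromethyl member and the methoxymethyl member does not hold: in rising order of the barrier in electronic energy above the separated molecules at ωB97M-V/def2-TZVP//B3LYP-D3(BJ)/def2-SVP in the gas phase: the trifluoromethoxy member, 4.5 kcal/mol; the trifluoromethyl member, 6.8 kcal/mol, and the difluoromethyl member, 7.4 kcal/mol, about the same; the methoxymethyl member, 8.6 kcal/mol. The series covers a range of 4.1 kcal/mol between the lowest and the highest value of the barrier in electronic energy above the separated molecules at ωB97M-V/def2-TZVP//B3LYP-D3(BJ)/def2-SVP in the gas phase in the series.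

With the barriers in place, the next question concerns the step as a whole. The calculation arranges the members in rising order of the reaction energy in electronic energy between the separate, relaxed molecules of the two sides at ωB97M-V/def2-TZVP//B3LYP-D3(BJ)/def2-SVP in the gas phase: the trifluoromethoxy member, -98.2 kcal/mol; the trifluoromethyl member, -95.8 kcal/mol, and the difluoromethyl member, -95.4 kcal/mol, about the same; the methoxymethyl member, -94.1 kcal/mol. Does the reaction energy go along with the barrier here?

Among the four members, in every pair that differs in both, the lower barrier in electronic energy above the separated molecules at ωB97M-V/def2-TZVP//B3LYP-D3(BJ)/def2-SVP in the gas phase goes with the lower reaction energy between the separate, relaxed molecules of the two sides.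

Now the transition state itself. Three things can be asked of it: how far the forming bonds have come, how evenly they move, and how the charge lies on the reacting carbons. By bond order is meant the Wiberg bond order in the IAO basis, by charge the IAO charge, at B3LYP-D3(BJ)/def2-SVP. The transition state is early in all four members. On average the two forming bonds stand at 20% of their change in bond order at the transition state of the methoxymethyl member, and on average the two forming bonds stand at 19% of their change in bond order at the transition state of the trifluoromethoxy member. For the two members with a fluorinated carbon on the methylene, on average the two forming bonds stand at 20% of their change in bond order at the transition state of the difluoromethyl member, and on average the two forming bonds stand at 19% of their change in bond order at the transition state of the trifluoromethyl member.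

How evenly do the two new bonds move? The optimised structures carry a synchronicity of 0.92 at the transition state of the methoxymethyl member and a synchronicity of 0.87 at the transition state of the trifluoromethoxy member. The remaining two members carry a synchronicity of 0.94 at the transition state of the difluoromethyl member and a synchronicity of 0.93 at the transition state of the trifluoromethyl member. C4-C6 and C5-C2 are about equally far along at the transition state of the methoxymethyl member, and C4-C6 and C5-C2 are about equally far along at the transition state of the difluoromethyl member. C4-C6 and C5-C2 are about equally far along at the transition state of the trifluoromethyl member. The new bond at the methylene end of the ylide has these lengths, in rising order of the length of C4-C6 at the transition state: the trifluoromethoxy member, 2.41 Å; the difluoromethyl member, 2.46 Å, and the methoxymethyl member, 2.46 Å, and the trifluoromethyl member, 2.46 Å, about the same.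

The charges remain, taken atom by atom across the members. C4 carries a charge of -0.24 e on C4 at the transition state of the methoxymethyl member and a charge of -0.22 e on C4 at the transition state of the trifluoromethoxy member. For the same atom the remaining members show a charge of -0.23 e on C4 at the transition state of the difluoromethyl member and a charge of -0.23 e on C4 at the transition state of the trifluoromethyl member. At the carbon bearing the phenyl ring, the members stand in rising order of the charge on C5 at the transition state: the trifluoromethoxy member, 0.00 e, and the trifluoromethyl member, 0.01 e, and the difluoromethyl member, 0.02 e, about the same; the methoxymethyl member, 0.05 e. Then comes the alkyne carbon that bears the hydrogen. C6 carries a charge of -0.27 e on C6 at the transition state of the methoxymethyl member and a charge of -0.23 e on C6 at the transition state of the trifluoromethoxy member. The same atom shows a charge of -0.26 e on C6 at the transition state of the difluoromethyl member and a charge of -0.24 e on C6 at the transition state of the trifluoromethyl member. Does the charge on C6 at the transition state go along with the barrier here?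

Among the four members, in every pair that differs in both, the lower barrier in electronic energy above the separated molecules at ωB97M-V/def2-TZVP//B3LYP-D3(BJ)/def2-SVP in the gas phase goes with the less negative charge on C6 at the transition state; in two further pairs the barrier differs though that charge does not.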